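Look with me at the two molecules as they are drawn. In `Cl[C:4]#[N+:8][O-:2]` the carbon C4 carries a chlorine and is triply bonded to N8, which bears a formal positive charge; O2 at the far end bears the negative one. In `COC(=O)[C:5](SC)=[CH2:6]` the alkene carbon C5 carries two groups, a methylthio group and a methyl ester group, while C6 is a plain methylene end. What has to happen to reach `COC(=O)[C@@:5]1(SC)[C:4](Cl)=[N:8][O:2][CH2:6]1`? C4-C5 forms and O2-C6 forms, and the product as drawn holds a ring of five atoms. C4-N8 drops to a double bond and C5-C6 drops to a single bond. At the transition state the reacting atoms form a ring of five atoms.

Now the question of today: how high is the barrier, and which number do you mean when you say that? You need a convention before any value, and ours is this: energies are given in electronic energy at ωB97M-V/def2-TZVP//B3LYP-D3(BJ)/def2-SVP in the gas phase, unless something else is named, and a barrier is counted from the separated molecules. For this saddle point the calculation finds a 10.3 kcal/mol barrier in electronic energy above the separated molecules at ωB97M-V/def2-TZVP//B3LYP-D3(BJ)/def2-SVP in the gas phase.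

What does zero-point energy do to it? Here going from electronic energy to electronic energy with zero-point energy at B3LYP-D3(BJ)/def2-SVP in the gas phase moves the barrier, counted from the separated molecules, by 0.7 kcal/mol, which counts as about the same. And the enthalpy? The computed answer is that going from electronic energy to enthalpy at B3LYP-D3(BJ)/def2-SVP in the gas phase moves the barrier, counted from the separated molecules, by 0.1 kcal/mol, which counts as about the same.

Next comes the free energy, and here you must watch the label closely. With every vibration treated as harmonic, going from electronic energy to free energy (harmonic, 1 atm) at B3LYP-D3(BJ)/def2-SVP in the gas phase raises the barrier, counted from the separated molecules, by 14.5 kcal/mol. The same saddle point is then quoted with a 24.9 kcal/mol barrier in free energy (harmonic, 1 atm) above the separated molecules at ωB97M-V/def2-TZVP//B3LYP-D3(BJ)/def2-SVP in the gas phase.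

Which standard state was that? The standard state of a free energy for dissolved species is a fixed reference concentration of one mole per litre for each species, in place of a reference pressure. With that reference state you obtain a 23.0 kcal/mol barrier in free energy (harmonic, 1 M) above the separated molecules at ωB97M-V/def2-TZVP//B3LYP-D3(BJ)/def2-SVP in the gas phase.

One choice is still open: how are the low modes handled? Back at the pressure standard state, the other treatment of them yields a 24.1 kcal/mol barrier in free energy (low modes after Grimme, 1 atm) above the separated molecules at ωB97M-V/def2-TZVP//B3LYP-D3(BJ)/def2-SVP in the gas phase.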